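`[RhH2+:6]<-1<-2(<-[P:4](C)(C)CC[P:1]2(C)C)(<-[OH]C)<-[CH:2](c2ccc(s2)-c2c([nH]c(=O)n([C@H]3C[C@H](O)[C@@H](CO)O3)c2)=O)=[CH2:3]1`

An exam answer opens with what the step leaves alone. On both sides Rh6 keeps its chelate through P1 and P4 with the carbon bridge between them, its methanol and the hydride that carries no label. The thiophene on C2 also stays, still joined to the uracil ring, whose ring nitrogen still bears the sugar with its hydroxyl groups. All the change lies among Rh6, H6, C2 and C3, as the drawing sets out: `[RhH2+:6]<-1<-2(<-[P:4](C)(C)CC[P:1]2(C)C)(<-[OH]C)<-[CH:2](c2ccc(s2)-c2c([nH]c(=O)n([C@H]3C[C@H](O)[C@@H](CO)O3)c2)=O)=[CH2:3]1>>[RhH+:6]<-1(<-[OH]C)(<-[P:1](CC[P:4]1(C)C)(C)C)[C@H:2]([CH3:3])c1ccc(s1)-c1cn(c([nH]c1=O)=O)[C@H]1C[C@H](O)[C@@H](CO)O1`. The step is an insertion of an alkene into one rhodium-hydrogen bond of a cationic dihydride. What sits on the metal? At the start Rh6 holds bis(dimethylphosphino)ethane and methanol. The same metal also carries H6, the unnamed hydride and the alkene C2-C3. The neural network potential OrbMol v2 provided the coordinates and energies. One arrangement of the ligands was computed. The system is a cation with one charge, computed without a counterion. The alkene starts lined up with the bond from Rh6 to H6, so no turn is in the barrier. This is a single step of the cycle, from a complex treated as formed.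

A blind forecast came first; the forecaster saw the drawing, the kind of step and a note on the starting form, and no number. It reasoned that a cationic, trivalent rhodium centre held by a strongly donating chelate needed no ligand loss, which left a compact slide of H6 from Rh6 onto C3. It judged hydrides the fastest migrating groups, their spherical orbital bonding in different directions at once, and it took the other hydride and the rich phosphines to weaken the bonds being broken. It saw the electron-rich thiophene stabilising positive character as this developed at C2, letting that carbon stay on the metal as a secondary benzylic-type alkyl. Against that it set a small cost, as delivery to the terminal C3 built a more crowded alkyl at Rh6 and partly gave up the conjugation of the alkene. It therefore settled on a low barrier and a saddle point fairly early to middling, with an agostic-like contact developing and H6 still clearly held by the metal.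

Which bonds change in the calculation? C3-H6 forms, and Rh6-H6 and Rh6-C3 pass into an agostic contact. In the end form C2 carries Rh6, the thiophene and a hydrogen, and C3 has become a methyl group. The drawing omits it, but at the end H6 and C3 are still held by Rh6, an agostic contact. C3-H6 is 1.18 Å after the step. The saddle-point length of C3-H6 is left out, as the method fixes it less well. How does H6 leave the metal? Before the step Rh6-H6 is 1.58 Å, at the saddle point 1.64 Å, after the step 1.89 Å. On Rh6-H6 at the saddle point the forecaster named 1.72 Å, which is 0.08 Å too long. The carbon framework follows. At the saddle point Rh6-C3 comes to 2.24 Å; it is 2.26 Å before the step and 2.35 Å after the step. Rh6-C2 goes from 2.17 Å at the transition state to 2.08 Å after the step. C2-C3 is 1.38 Å before the step, 1.42 Å in the transition state and 1.50 Å after the step. The chelate takes part as well: at the saddle point Rh6-P4 stands at 2.31 Å; it is 2.36 Å before the step and 2.22 Å after the step, and at the transition state Rh6-P1 measures 2.31 Å; it is 2.26 Å before the step and 2.36 Å after the step.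

The energies complete the answer. OrbMol v2 approximates ωB97M-V/def2-TZVPD, and a small network trained at that level on similar steps corrected the electronic energies. Electronic energies include no zero-point energy, while a hydrogen moves in this step. Gas-phase electronic energy is meant, counted from the starting form. On this footing the step has a 5.8 kcal/mol barrier. The barrier is that of one starting conformer. The end minus the start comes to -0.2 kcal/mol, and the two count as level. The forecast of 7.0 kcal/mol for the barrier turned out 1.2 kcal/mol too high.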